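In `C[CH2:8][OH:1].CS(=O)(=O)/[N:4]=[CH:3]/C>>C[CH:8]=[O:1].CS(=O)(=O)[NH:4][CH2:3]C`, C8 of the alcohol carries a methyl group and H8, and O1 on that carbon carries H1. In the imine, N4 carries a methanesulfonyl group, and C3 carries a methyl group. H1 has to travel from O1 to N4, and H8 from C8 to C3. Two bonds form, H8-C3 and H1-N4, and two break, H8-C8 and O1-H1. C8-O1 gains double-bond character, and C3-N4 drops to a single bond. As drawn, from left to right, this step is an uncatalysed transfer of two hydrogens from an alcohol to an imine.

How high is the saddle point of this step? Which number does the word barrier stand for, and how far does that number move when the kind of energy or the level of theory changes? Unless something else is named, an energy here is an electronic energy at ωB97M-V/def2-TZVP on geometries from B3LYP-D3(BJ)/def2-SVP in the gas phase and a barrier is counted from the separated molecules. On this convention the step has a barrier of 27.9 kcal/mol in electronic energy above the separated molecules at ωB97M-V/def2-TZVP//B3LYP-D3(BJ)/def2-SVP in the gas phase.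

The first change of kind brings in the vibrational zero point, and the step then has a barrier of 25.3 kcal/mol in electronic energy with zero-point energy above the separated molecules at ωB97M-V/def2-TZVP//B3LYP-D3(BJ)/def2-SVP in the gas phase. The next kind of energy gives a barrier of 24.4 kcal/mol in enthalpy above the separated molecules at ωB97M-V/def2-TZVP//B3LYP-D3(BJ)/def2-SVP in the gas phase. Passing on to free energy, the calculation arrives at a barrier of 38.1 kcal/mol in free energy (harmonic, 1 atm) above the separated molecules at ωB97M-V/def2-TZVP//B3LYP-D3(BJ)/def2-SVP in the gas phase. The treatment of the low modes then gives a barrier of 38.5 kcal/mol in free energy (low modes after Grimme, 1 atm) above the separated molecules at ωB97M-V/def2-TZVP//B3LYP-D3(BJ)/def2-SVP in the gas phase. A standard state names the pressure or concentration at which each species is counted in a free energy, and for a dissolved species that reference is a fixed concentration in place of a fixed pressure. The concentration standard state gives a barrier of 36.2 kcal/mol in free energy (harmonic, 1 M) above the separated molecules at ωB97M-V/def2-TZVP//B3LYP-D3(BJ)/def2-SVP in the gas phase. With the low modes treated in the same way, the step has a barrier of 36.6 kcal/mol in free energy (low modes after Grimme, 1 M) above the separated molecules at ωB97M-V/def2-TZVP//B3LYP-D3(BJ)/def2-SVP in the gas phase.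

The geometries can stay while the level of theory changes: the barrier in electronic energy above the separated molecules in the gas phase, always with the saddle point and the minima on both sides as optimised at B3LYP-D3(BJ)/def2-SVP, comes to 17.3 kcal/mol at B3LYP-D3(BJ)/def2-SVP, 28.4 kcal/mol at B3LYP/6-31G(d), 26.1 kcal/mol at M06-2X/6-311+G(d,p), 20.9 kcal/mol at ωB97X-D/def2-SVP and 27.9 kcal/mol at ωB97M-V/def2-TZVP. Taking the levels in turn, with B3LYP-D3(BJ)/def2-SVP as the reference, B3LYP/6-31G(d)//B3LYP-D3(BJ)/def2-SVP gives a barrier, counted from the separated molecules, that is 11.1 kcal/mol higher, in electronic energy in the gas phase. Next, with B3LYP-D3(BJ)/def2-SVP as the reference, M06-2X/6-311+G(d,p)//B3LYP-D3(BJ)/def2-SVP gives a barrier, counted from the separated molecules, that is 8.8 kcal/mol higher, in electronic energy in the gas phase. Then, with B3LYP-D3(BJ)/def2-SVP as the reference, ωB97X-D/def2-SVP//B3LYP-D3(BJ)/def2-SVP gives a barrier, counted from the separated molecules, that is 3.6 kcal/mol higher, in electronic energy in the gas phase.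

Where does the step lead? The path has a reaction energy that comes to -7.9 kcal/mol in electronic energy between the minima at the two ends of the path at B3LYP-D3(BJ)/def2-SVP in the gas phase. The step has a reaction energy that comes to -8.6 kcal/mol in electronic energy between the minima at the two ends of the path at ωB97M-V/def2-TZVP//B3LYP-D3(BJ)/def2-SVP in the gas phase.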